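Let us start with what is drawn. On one side we have `CC(C)[C:2]#[N+:4][O-:8]`, a linear carbon-nitrogen-oxygen unit in which C2 carries an isopropyl group and O8 carries the formal negative charge. On the other side stands `C[C:1](Br)=[CH2:6]`, where C1 bears a methyl group and a bromine while C6 is a bare methylene end. In the product `CC(C)[C:2]1=[N:4][O:8][C@:1](C)(Br)[CH2:6]1` a five-membered ring has closed. C2-C6 forms, and O8-C1 forms, in the same step. C6-C1 drops to a single bond, and C2-N4 drops to a double bond.

What would one say about the energies from the drawing alone? The forecaster reasoned that the isopropyl group on C2 would stay away from the methyl group and the bromine on C1. It thought that the alkyl group should make the dipole somewhat less reactive, and that the bromine should take a little from the alkene's nucleophilicity. The climb was therefore expected to lie a little above that of the simplest alkenes. For the reaction energy, the forecaster argued that two pi bonds would be traded for two sigma bonds, and it expected the quaternary centre at C1 to take back some of that release.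

Now we need a convention: unless something else is named, an energy here is an electronic energy at ωB97M-V/def2-TZVP on geometries from B3LYP-D3(BJ)/def2-SVP in the gas phase, and a barrier is counted from the separated molecules. For this saddle point we get a barrier of 14.5 kcal/mol in electronic energy above the separated molecules at ωB97M-V/def2-TZVP//B3LYP-D3(BJ)/def2-SVP in the gas phase. On the height of the climb, the blind forecast of 13.0 kcal/mol for the barrier in electronic energy above the separated molecules at ωB97M-V/def2-TZVP//B3LYP-D3(BJ)/def2-SVP in the gas phase came out 1.5 kcal/mol too low, which counts as a hit. The blind forecast of -42.0 kcal/mol for the reaction energy in electronic energy between the separate, relaxed molecules of the two sides at ωB97M-V/def2-TZVP//B3LYP-D3(BJ)/def2-SVP in the gas phase came out 11.3 kcal/mol too high.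

Next we walk through the kinds of energy. To begin, going from electronic energy to electronic energy with zero-point energy at B3LYP-D3(BJ)/def2-SVP in the gas phase moves the barrier, counted from the separated molecules, by 0.7 kcal/mol, which counts as about the same. One step on, going from electronic energy to enthalpy at B3LYP-D3(BJ)/def2-SVP in the gas phase moves the barrier, counted from the separated molecules, by 0.3 kcal/mol, which counts as about the same. The free energy of activation is the free energy of the saddle point minus that of the starting molecules, thermal and entropic terms included. Here going from electronic energy to free energy (harmonic, 1 atm) at B3LYP-D3(BJ)/def2-SVP in the gas phase raises the barrier, counted from the separated molecules, by 13.2 kcal/mol. If we treat the soft vibrations differently, we write down a barrier of 28.4 kcal/mol in free energy (low modes after Grimme, 1 atm) above the separated molecules at ωB97M-V/def2-TZVP//B3LYP-D3(BJ)/def2-SVP in the gas phase. Changing the standard state of the harmonic value leaves us with a barrier of 25.8 kcal/mol in free energy (harmonic, 1 M) above the separated molecules at ωB97M-V/def2-TZVP//B3LYP-D3(BJ)/def2-SVP in the gas phase.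

Then the level of theory, on unchanged geometries: with the saddle point and the minima on both sides kept as optimised at B3LYP-D3(BJ)/def2-SVP, the barrier in electronic energy above the separated molecules in the gas phase comes to 9.7 kcal/mol at B3LYP-D3(BJ)/def2-SVP, 8.5 kcal/mol at B3LYP-D3(BJ)/6-31G(d), 16.6 kcal/mol at ωB97X-D/def2-TZVP and 14.5 kcal/mol at ωB97M-V/def2-TZVP. Against the geometry's own level, going from B3LYP-D3(BJ)/def2-SVP to B3LYP-D3(BJ)/6-31G(d)//B3LYP-D3(BJ)/def2-SVP, in electronic energy in the gas phase, lowers the barrier, counted from the separated molecules, by 1.2 kcal/mol. And for the other functional, going from B3LYP-D3(BJ)/def2-SVP to ωB97X-D/def2-TZVP//B3LYP-D3(BJ)/def2-SVP, in electronic energy in the gas phase, raises the barrier, counted from the separated molecules, by 6.9 kcal/mol.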